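The forecaster's first thought was that the azide would add across the alkene double bond and close a triazoline ring through a single transition state. I keep that as the starting point and lay out the structures myself.

Names first: partner A is `N#CC[N:5]=[N+:9]=[N-:1]`, which bears N1, N5 and N9, and partner B is `C/[CH:8]=[CH:6]\OC`, which bears C6 and C8. The labelled reaction is `N#CC[N:5]=[N+:9]=[N-:1].CO/[CH:6]=[CH:8]\C>>CO[C@H:6]1[N:1]=[N:9][N:5](CC#N)[C@H:8]1C`. N5 carries the cyanomethyl group. C6 carries the methoxy group. C8 carries the methyl group. I read off what must happen. N5-C8 forms. N1-C6 forms. The product ring holds N1, N9, N5, C8 and C6, and nothing is broken outright.

Now the forecaster's reasoning, kept short. The forecaster reasoned that the methoxy group would make C8 the nucleophilic end of the alkene. It reasoned that the cyanomethyl group would pull density from N5, and so mistook N5 for the electrophilic end of the azide, which is in fact the terminal nitrogen N1. N5 and C8 were therefore expected to come together tightly, and the closure of N1 onto C6 was expected to stay long. The forecaster thought that the oxygen lone pair next to C6 would steady a growing positive character there. For the barrier, the forecaster argued that the two substituents should bring the frontier orbitals of the partners close. It thought that counting from the complex would add something on top. For the position, the forecaster pictured both new bonds as still long and the alkene as partly pyramidalized, and it concluded that the saddle point would be central.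

Now I go through the calculation, item by item.

Geometry comes before energy. At the saddle point the reacting atoms form a ring of five atoms. I ask for the bond at the substituted nitrogen, and the optimised structure has N5-C8 measuring 2.19 Å at the transition state. The forecast of 2.10 Å for N5-C8 is 0.09 Å shorter than the calculated value and counts as a hit. Next the bond at the oxygen-bearing carbon, where the same structure has N1-C6 measuring 2.17 Å. On this second distance, the forecast of 2.45 Å for N1-C6 is 0.28 Å longer than the calculated value. Side by side, N5-C8 at the transition state, 2.19 Å, and N1-C6, 2.17 Å, are about the same.

How far have the bonds come? I need a convention: by bond order is meant the Wiberg bond order in the IAO basis, by charge the IAO charge, at B3LYP-D3(BJ)/def2-SVP. With it, N5-C8 stands at 32% of its change in bond order at the transition state, and N1-C6 stands at 35% of its change in bond order. The calculation also assigns a synchronicity of 0.96 at the transition state. As for the course of the changes, along the path the bonds change in one stage. Where does that put the saddle point on the path? The blind forecast that the transition state would be central does not hold: the saddle point is early.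

What moves between the partners? In the computed charges, partner B has given up 0.16 e of charge at the transition state.

Now the energies. One statement to fix terms: what follows is electronic energy at ωB97M-V/def2-TZVP on geometries from B3LYP-D3(BJ)/def2-SVP in the gas phase wherever nothing else is named, with each barrier counted from the complex of the two partners. I look at the cost of bending each partner into shape. The 23.1 kcal/mol of electronic energy to distort partner A, the 7.9 kcal/mol of electronic energy to distort partner B and the electronic interaction energy of -18.5 kcal/mol between them add up to the barrier of 12.5 kcal/mol in electronic energy above the separated molecules at B3LYP-D3(BJ)/def2-SVP in the gas phase. Between the two costs, the electronic distortion energy of partner B at B3LYP-D3(BJ)/def2-SVP in the gas phase, 7.9 kcal/mol, is smaller than that of partner A, 23.1 kcal/mol. Across the whole step the calculation finds a -25.7 kcal/mol reaction energy in electronic energy between the minima at the two ends of the path at ωB97M-V/def2-TZVP//B3LYP-D3(BJ)/def2-SVP in the gas phase.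

The height itself remains. From the complex, the climb comes out as a 27.1 kcal/mol barrier in electronic energy above the complex of the two partners at ωB97M-V/def2-TZVP//B3LYP-D3(BJ)/def2-SVP in the gas phase. The blind forecast of 16.0 kcal/mol for the barrier in electronic energy above the complex of the two partners at ωB97M-V/def2-TZVP//B3LYP-D3(BJ)/def2-SVP in the gas phase lies 11.1 kcal/mol under the calculated value.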